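Start with the groups on the four-membered ring at the left of this reaction: a fluorine on one ring carbon, a phenyl group on another, and a methylene between them: `F[C@@H:5]1[CH2:8][C:9](c2ccccc2)=[N:4]1>>F/[CH:5]=[N:4]/[C:9](c1ccccc1)=[CH2:8]`. The step drawn here, read from left to right, is a four-electron ring opening of a 1-azetine.

Which atoms make up the ring? Go round it and you meet C5, C8, C9 and N4, and a bond from N4 back to C5 closes it. What does C5 bear? It carries the fluorine and one hydrogen, and its configuration is drawn, so it is a stereocentre. C8 is the methylene, with two hydrogens beyond its two ring bonds. C9 carries the phenyl group and is joined to N4 by the double bond of the ring. And N4? It has no substituent, just its bonds to C9 and C5. You can see that the fluorine and the phenyl group stand on carbons across the ring from each other, with C8 on one side of that line and N4 on the other.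

Now, which bonds change? C8-C5 breaks, so the ring opens. C9-N4 drops to a single bond. N4-C5 rises to a double bond, and C8-C9 rises to a double bond.

What is new on the right? You now have an open chain with a terminal methylene at C8. C5 still bears its fluorine and hydrogen, but it has lost its stereocentre, and the fluorine is drawn trans to C9 across the new double bond. N4 stands between C5 and C9 and links the two double bonds.

Gas phase, electronic energies, barriers from the reactant at its lowest located minimum; the geometries come from B3LYP-D3(BJ)/def2-SVP. +3.0 kcal/mol: by so much this step's barrier moves from B3LYP-D3(BJ)/def2-SVP, 27.6 kcal/mol, to ωB97M-V/def2-TZVP, 30.6 kcal/mol. Its class, 328 steps computed alike, has a median of +3.7 kcal/mol for that change, with eight of ten from +2.7 kcal/mol to +5.3 kcal/mol: this step lies inside that span. Add the class's median to a barrier at B3LYP-D3(BJ)/def2-SVP: in eight of ten or more of these steps the sum lay within 1.6 kcal/mol of the barrier at ωB97M-V/def2-TZVP; on a next step of the class allow for as much. Held against this step: the sum, 31.3 kcal/mol, lies 0.7 kcal/mol from the barrier at ωB97M-V/def2-TZVP, 30.6 kcal/mol: inside the allowance.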